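`c1ccc([C:7]#[N+:3][S-:4])cc1.COC(=O)CC[C:8]#[CH:9]>>COC(=O)CC[c:8]1[c:7](-c2ccccc2)[n:3][s:4][cH:9]1`

`c1ccc([C:7]#[N+:3][S-:4])cc1.c1cncc(C[C:8]#[CH:9])c1>>c1ccc(-[c:7]2[n:3][s:4][cH:9][c:8]2Cc2cccnc2)cc1`

As drawn, from left to right, either reaction is a 1,3-dipolar cycloaddition of a nitrile sulfide to an alkyne.

One group is exchanged between the two reactions: the (methoxycarbonyl)methyl member bears a (methoxycarbonyl)methyl group, a methylene capped by a methyl ester, at the position where the 3-pyridyl member bears a 3-pyridyl group, a pyridine ring joined through a ring carbon. In both members that group stands on a methylene carbon, and this methylene stands on C8. The exchanged group therefore sits further off from the reacting atoms, one carbon removed from C8.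

The nitrile sulfide is the same in both reactions: a phenyl group stands on C7, C7-N3 is a triple bond, and S4 is bonded to N3. As drawn, N3 carries a formal positive charge and S4 a formal negative one. Each alkyne is terminal: C9 carries a hydrogen, and C8, joined to C9 by a triple bond, carries the methylene.

Two bonds form in each reaction, C7-C8 and S4-C9, and none is drawn as breaking. The triple bonds C7-N3 and C8-C9 of the starting molecules end up as ring bonds of the product.

Each product is a neutral isothiazole, a five-membered ring with sulfur and nitrogen as neighbours. In it the phenyl group stands on C7, the methylene with the exchanged group on C8, and the hydrogen on C9.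

Every barrier below is an electronic energy in the gas phase; gaps of 1.0 kcal/mol or less are left uncalled; the geometries come from B3LYP-D3(BJ)/def2-SVP for both levels; a barrier means, for both members, the height above the separated molecules.

The barriers at B3LYP/def2-SVP are 20.6 kcal/mol for the (methoxycarbonyl)methyl member and 19.4 kcal/mol for the 3-pyridyl member: the two lie 1.2 kcal/mol apart, and the 3-pyridyl member has the lower barrier.

At B3LYP-D3(BJ)/def2-SVP, the (methoxycarbonyl)methyl member has a barrier of 7.3 kcal/mol and the 3-pyridyl member one of 4.4 kcal/mol, a gap of 2.9 kcal/mol with the 3-pyridyl member as the lower.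

The barriers move by -13.3 kcal/mol for the (methoxycarbonyl)methyl member and by -15.0 kcal/mol for the 3-pyridyl member between B3LYP/def2-SVP and B3LYP-D3(BJ)/def2-SVP; the gap between the two, counted as the 3-pyridyl member's barrier less the (methoxycarbonyl)methyl member's, changes from -1.2 kcal/mol to -2.9 kcal/mol, by 1.7 kcal/mol.

With 343 pairs of 273 reactions of this class counted, the same change of level moves a barrier by 7.8 kcal/mol in the median and a pair's gap by 0.3 kcal/mol, sizes without sign; eight of ten gaps move by 0.9 kcal/mol or less; the order that is called at B3LYP/def2-SVP, in 128 pairs, stands at B3LYP-D3(BJ)/def2-SVP in 87, is turned round in 10 and is too close to call in 31; the count takes in this pair too.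

Should a further pair of this class come up, carry the gap over from B3LYP/def2-SVP to B3LYP-D3(BJ)/def2-SVP unchanged and allow 0.9 kcal/mol, which covers eight cases of ten; a single barrier is another matter: its median move, 7.8 kcal/mol, is at least twice the gap's, 0.3 kcal/mol; none of these numbers says how accurate either level is.

With 1.7 kcal/mol, the move of this pair's gap lies beyond the allowance of 0.9 kcal/mol; the pair's order holds: the 3-pyridyl member has the lower barrier at B3LYP/def2-SVP and at B3LYP-D3(BJ)/def2-SVP.

How often such an estimate holds was counted on some computed cases of the class; for further cases it may hold less often.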